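`Cl[C:5]1=[CH:3]C[CH:6]=[CH:2]1.CC(=O)OC[CH:8]=[O:4]`

Six atoms make up the ring in which the bonds change: C3, C5, C2, C6, O4 and C8, in the exo transition state of `Cl[C:5]1=[CH:3]C[CH:6]=[CH:2]1.CC(=O)OC[CH:8]=[O:4]>>CC(=O)OC[C@@H:8]1[C@@H:3]2C[C@@H:6]([CH:2]=[C:5]2Cl)[O:4]1`. The step drawn here, read from left to right, is a hetero-Diels-Alder reaction of a diene with a heterodienophile. Reading the drawing first: the five-membered carbon ring carries chlorine on C5, and the aldehyde carbon C8 carries the acetoxymethyl group. The methylene carbon of the ring stays outside the reacting six, and so does the ester side chain. Two bonds form, C3-C8 and C6-O4. C8-O4 drops to a single bond, C3-C5 and C2-C6 each drop to a single bond, and C5-C2 rises to a double bond.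

Note to self: this is one saddle point, and it can be quoted as several barriers. How high is it? What happens to the number with each kind of energy? Where does the count start?

The setting, unless another is named: electronic energy, ωB97M-V/def2-TZVP//B3LYP-D3(BJ)/def2-SVP, the gas phase, with a barrier measured from the separated molecules. The calculation finds a barrier that comes to 18.3 kcal/mol above the separated molecules, in electronic energy at ωB97M-V/def2-TZVP//B3LYP-D3(BJ)/def2-SVP in the gas phase.

Now up the ladder of energy kinds, keeping the same zero for each rung. The next rung has a barrier that comes to 20.6 kcal/mol above the separated molecules, in electronic energy with zero-point energy at ωB97M-V/def2-TZVP//B3LYP-D3(BJ)/def2-SVP in the gas phase. Then comes a barrier that comes to 19.9 kcal/mol above the separated molecules, in enthalpy at ωB97M-V/def2-TZVP//B3LYP-D3(BJ)/def2-SVP in the gas phase. After that stands a barrier that comes to 33.2 kcal/mol above the separated molecules, in free energy (harmonic, 1 atm) at ωB97M-V/def2-TZVP//B3LYP-D3(BJ)/def2-SVP in the gas phase. The other treatment of the soft vibrations gives a barrier that comes to 34.4 kcal/mol above the separated molecules, in free energy (low modes after Grimme, 1 atm) at ωB97M-V/def2-TZVP//B3LYP-D3(BJ)/def2-SVP in the gas phase.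

The last rung is the reference state. The standard state of a free energy for dissolved species is the fixed concentration to which every species is referred, in place of a fixed gas pressure. On that reference the saddle point has a barrier that comes to 31.4 kcal/mol above the separated molecules, in free energy (harmonic, 1 M) at ωB97M-V/def2-TZVP//B3LYP-D3(BJ)/def2-SVP in the gas phase. Its counterpart with the other vibrational treatment is a barrier that comes to 32.5 kcal/mol above the separated molecules, in free energy (low modes after Grimme, 1 M) at ωB97M-V/def2-TZVP//B3LYP-D3(BJ)/def2-SVP in the gas phase.

Now the other zero. The two partners can also form a complex, a minimum at the reactant end of the path, and the count can start there. From that minimum the calculation has a barrier that comes to 24.2 kcal/mol above the complex of the two partners, in electronic energy at ωB97M-V/def2-TZVP//B3LYP-D3(BJ)/def2-SVP in the gas phase. The free-energy counterpart is a barrier that comes to 27.1 kcal/mol above the complex of the two partners, in free energy (harmonic, 1 M) at ωB97M-V/def2-TZVP//B3LYP-D3(BJ)/def2-SVP in the gas phase.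

How far apart do the two zeros lie? Counted from the complex of the two partners the barrier in electronic energy at B3LYP-D3(BJ)/def2-SVP in the gas phase is 9.4 kcal/mol higher than counted from the separated molecules. One caution: in a basis of this size each partner borrows the other's basis functions once the two are close, which lowers the complex and the transition state by a few kcal/mol against the separated molecules (basis-set superposition).

Last, where does the step lead? The step has a reaction energy that comes to -3.2 kcal/mol between the minima at the two ends of the path, in electronic energy at B3LYP-D3(BJ)/def2-SVP in the gas phase. It also has a reaction energy that comes to -8.2 kcal/mol between the minima at the two ends of the path, in electronic energy at ωB97M-V/def2-TZVP//B3LYP-D3(BJ)/def2-SVP in the gas phase.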